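Groups at the reacting atoms come first in `CCC[C:5]#[N+:10][CH-:6]/[CH:4]=[CH:9]\[CH3:3]>>CCC/[CH:5]=[N:10]/[CH:6]=[CH:4]\[CH:9]=[CH2:3]`: C5 bears a propyl chain and is triply bonded to N10, and C3 is a methyl carbon holding H3, with C9 as its neighbour. As drawn, from left to right, this step is a [1,6] shift of hydrogen from a methyl group, cis to the dipole on the far carbon of the vinyl group, to the nitrile carbon of a C-vinyl nitrile ylide, giving a 2-azatriene. In the ylide, N10 carries the positive formal charge and C6 the negative one; C6 is bonded to N10 and to C4, and C4 is double-bonded to C9. H3 passes from C3 to C5: H3-C5 forms and H3-C3 breaks. C3-C9 rises to a double bond, leaving C3 as a terminal methylene. C9-C4 drops to a single bond, and C4-C6 rises to a double bond. The link between C5 and N10, triple in the reactant, is double in the product, where C5 holds the propyl chain and the former H3. The product carries no formal charges. The barriers told here are electronic energies, all at B3LYP-D3(BJ)/def2-SVP; each barrier stands above the reactant at its lowest located minimum; nothing was optimised in a solvent model: the gas-phase geometries are kept, and the energy in such a model is computed on them as they are. This step's barrier stands at 12.7 kcal/mol in a conductor-like polarizable continuum model of acetonitrile and at 13.1 kcal/mol in the SMD (solvation model based on density) continuum model of acetonitrile, and the shift is +0.4 kcal/mol. In the class as counted, 166 steps, the shifts centre on a median of +0.6 kcal/mol, with eight of ten inside +0.5 kcal/mol to +0.8 kcal/mol; this step is one of the counted; it lies below that span. With a further step of the class in view, to get the barrier in the SMD model of acetonitrile, add 0.6 kcal/mol to the one in the conductor-like model of acetonitrile, plus or minus 0.2 kcal/mol (so far does the span reach from its median); the margin is as wide as the shift scatters in the class and says nothing of a model's accuracy. This step's barrier by the rule is 12.7 kcal/mol plus 0.6 kcal/mol, which is 13.3 kcal/mol; in the SMD model of acetonitrile the calculation finds 13.1 kcal/mol, a distance of 0.2 kcal/mol, inside the margin; the barrier in the conductor-like model of acetonitrile, left as it is, lies 0.4 kcal/mol from the value computed in the SMD model of acetonitrile; a step past the span's end nearer the median may still be inside the margin, which goes by the longer side.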